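Start with what the drawing alone can vouch for: `FC(F)(F)c1ccc(/[CH:3]=[CH:2]/[CH2:8][N:6]=[N+:4]=[N-:7])cc1>>FC(F)(F)c1ccc([C@@H:3]([N:7]=[N+:4]=[N-:6])[CH:2]=[CH2:8])cc1`. On the left, C3 carries the aromatic ring, whose para position bears the trifluoromethyl group. C3 is doubly bonded to C2, C2 is joined to the methylene carbon C8, and C8 carries the azide through N6. On the right, C3 carries the same aromatic ring and also the azide, now attached through N7, while C2 and C8 make up a terminal vinyl group. The azide has changed its point of attachment, and its other end is the one now on carbon. So the new bond N7-C3 forms and N6-C8 breaks. C2-C3 drops to a single bond, and C8-C2 rises to a double bond. As drawn, from left to right, this step is a [3,3]-sigmatropic shift of an allylic azide (Winstein rearrangement).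

The drawing settles the connectivity and nothing else. How high does the saddle point lie above the reactant? What does that figure owe to the level at which it is quoted? And how do the two ends of the path compare?

What has to be named before a barrier means anything? Here, energies are given in electronic energy at ωB97M-V/def2-TZVP//B3LYP-D3(BJ)/def2-SVP in the gas phase, unless something else is named, and a barrier is counted from the reactant at its lowest located minimum. On that footing, the calculation finds a barrier in electronic energy above the reactant at its lowest located minimum at ωB97M-V/def2-TZVP//B3LYP-D3(BJ)/def2-SVP in the gas phase that comes to 28.2 kcal/mol.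

A sceptic asks next whether that figure stands apart from its level. Keep the geometries, change the level, and the barrier in electronic energy above the reactant at its lowest located minimum in the gas phase, always with the saddle point and the minima on both sides as optimised at B3LYP-D3(BJ)/def2-SVP, comes to 25.7 kcal/mol at B3LYP-D3(BJ)/def2-SVP, 29.2 kcal/mol at M06-2X/def2-TZVP, 32.4 kcal/mol at ωB97X-D/def2-SVP and 28.2 kcal/mol at ωB97M-V/def2-TZVP. Any shift needs a stated reference, and the natural one is the level that supplied the geometries. Set against B3LYP-D3(BJ)/def2-SVP, M06-2X/def2-TZVP//B3LYP-D3(BJ)/def2-SVP raises the barrier, counted from the reactant at its lowest located minimum, by 3.5 kcal/mol, both in electronic energy in the gas phase. A second comparison belongs beside it: set against B3LYP-D3(BJ)/def2-SVP, ωB97X-D/def2-SVP//B3LYP-D3(BJ)/def2-SVP raises the barrier, counted from the reactant at its lowest located minimum, by 6.7 kcal/mol, both in electronic energy in the gas phase.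

That leaves the question of where the step leads. The step shows a 2.3 kcal/mol reaction energy in electronic energy between the minima at the two ends of the path at ωB97M-V/def2-TZVP//B3LYP-D3(BJ)/def2-SVP in the gas phase. It also has a 4.3 kcal/mol reaction energy in electronic energy between the minima at the two ends of the path at B3LYP-D3(BJ)/def2-SVP in the gas phase.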